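I start with what is drawn. The reactant is `C=CCSC(=C)C1CCC1`, with labels `C1CC([C:7]([S:5][CH2:1][CH:4]=[CH2:9])=[CH2:3])C1`. Sulfur S5 links two carbon pieces. On one side sits an allyl group: the methylene C1 on sulfur, then C4, then the terminal methylene C9. On the other side sits C7, which carries a double bond to the terminal methylene C3. C7 also carries a cyclobutyl ring, four carbons, none of them among the labelled atoms.

Now the product, `C1CC([C:7](=[S:5])[CH2:3][CH2:9][CH:4]=[CH2:1])C1`. I compare bond by bond. C3-C9 forms. S5-C1 breaks. C7-S5 rises to a double bond. C1-C4 rises to a double bond. C3-C7 drops to a single bond. C4-C9 drops to a single bond. I count the reacting atoms: C3, C7, S5, C1, C4, C9. They make a ring of six atoms at the transition state, and its shape is a chair.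

What would one expect from the structures alone? The forecaster thought of the cyclobutyl group as a spectator. The forecaster reasoned that the carbon-sulfur bond is weak and that sulfur is soft and polarizable. It reasoned that S5-C1 should therefore lengthen before C3-C9 closes. The forecaster pictured both changes in a single passage, and it expected no intermediate. The forecaster judged that the transition state would lie midway. The forecaster argued that the thiocarbonyl end would be a weakly stabilized one, so the barrier should come out at a middling height.

Now I walk the path. I fix the conventions and then move on. For the energies: unless something else is named, an energy here is an electronic energy at B3LYP-D3(BJ)/def2-SVP in the gas phase, and a barrier is counted from the minimum at the reactant end of the path. For the bonds: the charges are IAO charges and the bond orders are of Wiberg's kind, in the IAO basis.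

I look near the reactant end, at the gap between the two terminal methylenes and at the sulfur-allyl link. There, at 3% of the stretch of the path in which the bonds change the electronic energy at B3LYP-D3(BJ)/def2-SVP in the gas phase is 5.6 kcal/mol above the minimum at the reactant end of the path, with C3-C9 at 2.68 Å (bond order 0.06), S5-C1 at 1.94 Å (0.88).

Next I want the top of the path. Where is it? In the calculation, the transition state comes at 46% of the stretch of the path in which the bonds change. On its position, the blind forecast that the transition state would be central holds: judged by how far the bond changes have come, the transition state is central.

How high is it? The path's own summit gives a barrier in electronic energy above the minimum at the reactant end of the path at B3LYP-D3(BJ)/def2-SVP in the gas phase that comes to 17.4 kcal/mol. On the same geometries, a second level yields a barrier in electronic energy above the minimum at the reactant end of the path at ωB97M-V/def2-TZVP//B3LYP-D3(BJ)/def2-SVP in the gas phase that comes to 24.2 kcal/mol. As for the height, the blind forecast of 26.0 kcal/mol for the barrier in electronic energy above the minimum at the reactant end of the path at B3LYP-D3(BJ)/def2-SVP in the gas phase was 8.6 kcal/mol too high.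

Now the product side. I look at the same two bonds again, past the summit. Here at 76% of the stretch of the path in which the bonds change the electronic energy at B3LYP-D3(BJ)/def2-SVP in the gas phase is 5.7 kcal/mol above the minimum at the reactant end of the path, with C3-C9 at 1.71 Å (bond order 0.85), S5-C1 at 2.58 Å (0.14).

Which of the two bonds goes when? I take each by its own midpoint. For the carbon-carbon link, C3-C9 reaches half of its change at 51% of the stretch of the path in which the bonds change. For the sulfur link, S5-C1 reaches half of its change at 45% of that stretch. The sequence: the blind forecast that S5-C1 would change before C3-C9 along the path has the numbers leaning for it: they put S5-C1 ahead, though not by enough on every measure for a firm call.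

One question is left, the number of stages. The forecast that the path would run in one stage holds: along the path the bonds change in one stage.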